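`O[C:3](O)=[O:4].C/[CH:2]=[N:7]\O`

Two hydroxyl groups sit on C3 of carbonic acid, next to the doubly bonded O4, while a methyl group and one hydrogen sit on C2 of acetaldehyde oxime, whose N7 carries a hydroxyl group: the step as drawn is `O[C:3](O)=[O:4].C/[CH:2]=[N:7]\O>>C[C@H:2]1[O:4][C:3](O)(O)[N:7]1O`. A carbon-nitrogen bond forms, a carbon-oxygen bond forms, a carbon-nitrogen double bond becomes a single bond and a carbon-oxygen double bond becomes a single bond: this step and the other members of its class, steps that start from two molecules, taken from a public data set and computed anew, share this pattern of bonds. Of a structure only the changing bonds, and which of them have an atom in common, decide on membership; 9 non-hydrogen atoms is the largest member's size.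

The acid carries the double bond C3-O4 and the oxime the double bond C2-N7. N7-C3 forms and C2-O4 forms, C3-O4 drops to a single bond, and C2-N7 drops to a single bond. The reacting atoms C2, N7, C3 and O4 form a ring of four atoms at the saddle point. New in the product is a four-membered ring, with O4 and N7 as its two heteroatoms, each bridging C2 and C3. C3 now bears two hydroxyl groups, O4 and N7; C2 bears the methyl group, its hydrogen, O4 and N7, and is drawn as a stereocentre of one configuration; N7 bears its hydroxyl group, C2 and C3.

Barriers from the separated molecules, in electronic energy, in the gas phase, on geometries optimised at B3LYP-D3(BJ)/def2-SVP. The barrier of this step: 52.4 kcal/mol at B3LYP/def2-SVP; 47.7 kcal/mol at B3LYP-D3(BJ)/def2-SVP; the move, -4.7 kcal/mol. Over 88 steps of the class, computed alike, that change has a median of -4.7 kcal/mol; its middle eight tenths run from -5.9 kcal/mol to -3.9 kcal/mol: this step lies inside that span. In eight of ten or more of these steps the class's median, added to the barrier at B3LYP/def2-SVP, gave the barrier at B3LYP-D3(BJ)/def2-SVP to within 1.2 kcal/mol: on a next step of the class computed alike allow for that much. Two distances for this step: 4.7 kcal/mol between its barriers at B3LYP/def2-SVP and at B3LYP-D3(BJ)/def2-SVP as they stand, 0.0 kcal/mol once the median is added (47.7 kcal/mol): the latter is within the allowance. This step is itself among the 88 steps counted.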